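Start with the left side of this scheme: `Fc1cccc([C@:1]23O[C@H:5]([CH:9]=[CH:7]2)[C:4](C(F)(F)F)=[C:3]3C(F)(F)F)c1>>Fc1cccc(-[c:1]2o[cH:5][c:4](C(F)(F)F)[c:3]2C(F)(F)F)c1.[CH:7]#[CH:9]`. The starting material is a bicycle, a six-membered carbon ring whose opposite corners, C1 and C5, are tied by one bridging oxygen. C1 carries the meta-fluorophenyl group and C5 carries a hydrogen, so the two bridgeheads differ. C3 stands next to C1 and C4 stands next to C5; these two carbons share a double bond, and each holds a trifluoromethyl group. Across the ring lies the other double bond, C9-C7, with one hydrogen on each carbon. C7 is joined to C1, and C9 is joined to C5.

Now read across to the right side. One molecule goes in and two come out. Two bonds break, C1-C7 and C5-C9, and the two-carbon unit leaves as acetylene, with C9-C7 as its triple bond. What stays behind is the five-membered ring of the oxygen, C1, C3, C4 and C5, and the oxygen keeps both of its bonds. In that ring C1-C3 and C4-C5 rise to double bonds and C3-C4 drops to a single bond. The result is a furan with the aryl group on C1 and a trifluoromethyl group on each of C3 and C4. C1 and C5 are stereocentres on the left and plain ring carbons of the furan on the right. The whole step is the reverse of adding acetylene across C1 and C5 of that furan.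

So how high is the barrier to this break-up?

Each number in a solvent rests on single points at the gas-phase geometries, in electronic energy at B3LYP-D3(BJ)/def2-SVP, and is set against the gas phase; the barrier is counted from the minimum at the reactant end of the path; up to 0.5 kcal/mol counts as about the same. For the loss of acetylene the calculation finds a barrier of 34.0 kcal/mol in the gas phase. The departing carbons C7 and C9 carry hydrogens alone. With the conductor-like model, acetonitrile raises the barrier by 0.2 kcal/mol; toluene raises it by 0.1 kcal/mol: both count as about the same as in the gas phase. With SMD, acetonitrile raises the barrier by 1.1 kcal/mol; toluene raises it by 1.2 kcal/mol. The aryl group on C1 and the trifluoromethyl groups on C3 and C4 all stay on the furan ring. The two continuum models part most for toluene: SMD gives a barrier 1.1 kcal/mol higher than the conductor-like model. The charges are IAO charges. The labelled atoms are the carbons C1, C3, C4, C5, C7 and C9: C1-C7 and C5-C9 break, C1-C3 and C4-C5 rise to double bonds, C3-C4 drops to a single bond, and C9-C7 becomes a triple bond. Signs aside, the labelled atoms bear 0.14 e more charge at the transition state than at the reactant end of the path. In every 100 steps computed alike whose labelled atoms bear over 0.10 e more charge, signs aside, at the transition state, acetonitrile in the conductor-like model lowers the barrier in 62, raises it in 17 and leaves it about the same in 21: this step belongs to the 21 with about the same barrier; in SMD acetonitrile raises this step's barrier.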